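Read as drawn, `COC(=O)[CH:4]=[N+:3]=[N-:5].CC[CH:8]=[S:9]>>CC[C@H:8]1[N:5]=[N:3][C@H:4](C(=O)OC)[S:9]1` puts an ester group on the diazo carbon C4 and an ethyl group on the thiocarbonyl carbon C8. As drawn, from left to right, this step is a 1,3-dipolar cycloaddition of a diazo compound to a thiocarbonyl group.

The diazo compound, `COC(=O)[CH:4]=[N+:3]=[N-:5]`, is methyl diazoacetate, with the chain C4, N3, N5 as its reacting unit. C4 carries one hydrogen and the ester group, whose carbonyl carbon is bonded directly to C4 and whose single-bonded oxygen bears a methyl group. N3 is the central nitrogen and carries the formal positive charge. N5 is the terminal nitrogen, carries the formal negative charge and bears no substituent. C4 is double-bonded to N3, and N3 is double-bonded to N5. The thiocarbonyl compound, `CC[CH:8]=[S:9]`, is propanethial. Its carbon C8 carries one hydrogen and the ethyl group, and its sulfur S9 is a terminal atom, double-bonded to C8 and bearing nothing else. Neither molecule carries a net charge.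

Between the two molecules, S9 meets the carbon C4 and the terminal nitrogen N5 meets the carbon C8. C4-S9 forms and N5-C8 forms. C4-N3 drops to a single bond, and S9-C8 drops to a single bond. The new bonds close a five-membered ring in `CC[C@H:8]1[N:5]=[N:3][C@H:4](C(=O)OC)[S:9]1`, where the formal charges are gone, a double bond joins the two ring nitrogens, and sulfur links the two ring carbons. C4 now bears the ester group and one hydrogen, C8 the ethyl group and one hydrogen, and each is drawn as a stereocentre with a defined configuration.

Barriers from the separated molecules, in electronic energy, in the gas phase, on geometries optimised at B3LYP-D3(BJ)/def2-SVP. 12.1 kcal/mol at B3LYP/def2-SVP, 4.9 kcal/mol at B3LYP-D3(BJ)/def2-SVP: this step's barrier moves by -7.2 kcal/mol between the two. The 34 steps of its class computed alike show -8.3 kcal/mol in the median for that change, eight of ten between -9.2 kcal/mol and -6.5 kcal/mol: this step lies inside that span. A next step of this class computed alike: its barrier at B3LYP/def2-SVP plus the class's median, give or take 1.8 kcal/mol, is what to expect at B3LYP-D3(BJ)/def2-SVP: it held in eight of ten or more of these steps. On this step itself 12.1 kcal/mol with the median added gives 3.8 kcal/mol, 1.1 kcal/mol from the 4.9 kcal/mol at B3LYP-D3(BJ)/def2-SVP: within that allowance; without the median added the miss is 7.2 kcal/mol; this step is itself among the 34 steps counted.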